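A forecaster given this step sees structures and nothing else: the two molecules, the reacting atoms, the bonds that change, the level and the medium, and no number from any calculation. Partner A is `C[C:8](=[C:6]=O)C(C)C`, which bears C6 and C8, and partner B is `[O:2]=[CH:5]CF`, which bears O2 and C5. C6 stands between two double bonds, one to C8 and one to oxygen, and C8 carries a methyl and an isopropyl group. C5 is double-bonded to O2 and carries the fluoromethyl group. The bonds C8-C5 and C6-O2 form in this step, while C8-C6 and C5-O2 each drop to a single bond. The drawn product holds a four-membered ring.

The forecaster reasoned that C6 would be the electrophilic site and that O2 would attack it as the nucleophile. The forecaster thought that the methyl and isopropyl groups should make C6 less electrophilic. The forecaster argued that the fluoromethyl group should make O2 less nucleophilic. The forecaster also reasoned that closing a four-membered ring with poor orbital overlap should cost energy in the absence of a Lewis acid. The forecaster concluded that these effects should push the barrier up. The forecaster expected the carbon-oxygen bond to be the advanced one at the transition state and the carbon-carbon distance to stay long. The forecaster judged that these two features would balance into a central transition state.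

In the calculation, along the path the bonds change in one stage. The optimised transition state has C8-C5 at 2.10 Å at the transition state. The forecast of 2.30 Å for C8-C5 was 0.20 Å too long. In the same structure the calculation locates C6-O2 at 2.02 Å, and the forecast of 1.80 Å for C6-O2 was 0.22 Å too short. The finished ring has C8-C5 at 1.56 Å at the product end of the path and C6-O2 at 1.37 Å.

Energies enter at this point: barriers are counted from the complex of the two partners; unless something else is named they are given in electronic energy, in the gas phase, at ωB97X-D/def2-SVP//B3LYP-D3(BJ)/def2-SVP. The barrier divides into the distortion of each partner and the interaction between them. The 18.1 kcal/mol of electronic energy to distort partner A, the 10.6 kcal/mol of electronic energy to distort partner B and the electronic interaction energy of -9.5 kcal/mol between them add up to the barrier of 19.2 kcal/mol in electronic energy above the separated molecules at B3LYP-D3(BJ)/def2-SVP in the gas phase. The zero now moves to the complex of the two partners. Measured so, the calculation gives a 28.8 kcal/mol barrier in electronic energy above the complex of the two partners at ωB97X-D/def2-SVP//B3LYP-D3(BJ)/def2-SVP in the gas phase: the blind forecast of 32.0 kcal/mol for the barrier in electronic energy above the complex of the two partners at ωB97X-D/def2-SVP//B3LYP-D3(BJ)/def2-SVP in the gas phase was 3.2 kcal/mol too high. Over the whole path the calculation arrives at a reaction energy in electronic energy between the minima at the two ends of the path at ωB97X-D/def2-SVP//B3LYP-D3(BJ)/def2-SVP in the gas phase that comes to -35.2 kcal/mol.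

Between the frontier orbitals of the two partners, the gap from the HOMO of partner A to the LUMO of partner B at B3LYP-D3(BJ)/def2-SVP, 4.6 eV, is smaller than the gap from the HOMO of partner B to the LUMO of partner A at B3LYP-D3(BJ)/def2-SVP, 6.7 eV. Bonding and charge at the saddle point need a definition: by bond order is meant the Wiberg bond order in the IAO basis, by charge the IAO charge, at B3LYP-D3(BJ)/def2-SVP. Across the pair, partner A has given up 0.22 e of charge at the transition state, and partner B has taken up 0.22 e of charge at the transition state. Of the forming bonds, the structure shows C8-C5 with a bond order of 0.40 at the transition state and C6-O2 with a bond order of 0.29. The two bonds that were double in the drawn partners show C8-C6 with a bond order of 1.29 and C5-O2 with a bond order of 1.37. C8-C5 stands at 41% of its change in bond order, and C6-O2 stands at 28% of its change in bond order. The forecast that the carbon-oxygen bond would be the advanced one does not hold: C8-C5 is further along. The two forming bonds have made 34% of their change in bond order on average, with a synchronicity of 0.82 at the transition state. The blind forecast that the transition state would be central does not hold: this is an early transition state.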